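`C[C:1](C)=[O+:6][O-:3].C[OH:2]`

Two methyl groups sit on C1 in the step as drawn, `C[C:1](C)=[O+:6][O-:3].C[OH:2]>>C[C:1](C)([O:6][OH:3])[O:2]C`. C1 is doubly bonded to O6, which carries a formal positive charge, and O6 is joined to O3, which carries a formal negative charge. O2 bears a methyl group and H2. Partner A is `C[C:1](C)=[O+:6][O-:3]`, which bears C1, O3 and O6, and partner B is `C[OH:2]`, which bears O2 and H2. As drawn, from left to right, this step is a gas-phase addition of the O-H bond of a single water or alcohol molecule across a carbonyl oxide. Reading the two sides against each other, C1-O2 and O3-H2 are new bonds, O2-H2 is lost, and C1-O6 drops to a single bond. The methyl groups ride along on C1 and O2 with their connections unchanged. The drawing names the bonds that change, and it leaves open how long they are at the saddle point and how far each has come.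

The forecaster reasoned that the two methyl groups would make attack at C1 less easy. It thought the large driving force and a pre-organized complex of the partners should still hold the barrier down. The forecaster judged proton transfer to be the cheaper motion because O3 should be strongly basic. The forecaster pictured O2 still distant from C1 and H2 already close to O3. It reasoned that C1 would become strongly electrophilic only once the proton had begun to neutralize O3. The forecaster concluded that O3-H2 would stand further along in bond order than C1-O2 at the transition state.

What does the optimised structure look like? The saddle point has 2.04 Å for C1-O2 and 1.42 Å for O3-H2 and 1.09 Å for O2-H2 at the transition state. On the contact between C1 and O2, the forecast of 1.92 Å for C1-O2 came out 0.12 Å too short, which counts as a hit. The forecast of 1.28 Å for O3-H2 came out 0.14 Å too short. Set those lengths beside the two ends of the path, with an O2-H2 distance of 0.99 Å at the reactant end of the path, then a C1-O2 distance of 1.42 Å at the product end of the path and an O3-H2 distance of 0.98 Å.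

The next thing to read is bonding instead of distance. By bond order is meant the Wiberg bond order in the IAO basis, by charge the IAO charge, at B3LYP-D3(BJ)/def2-SVP. The bond order of C1-O2 at the transition state, 0.31, and that of O3-H2, 0.31, are about the same. How far has each bond moved from start to finish? C1-O2 has made 33% of its change in bond order at the transition state; O3-H2 has made 25% of its change in bond order; O2-H2 has made 24% of its change in bond order. Concerning the two forming bonds, the blind forecast that O3-H2 would be further along than C1-O2 at the transition state has the numbers leaning against it: they put C1-O2 ahead in the share of its change in bond order, though not by enough on every measure for a firm call. On average the three forming and breaking bonds stand at 27% of their change in bond order at the transition state, and the saddle point is early. For the two bonds to H2, along the path O3-H2 and O2-H2 change together, and the path runs in one stage.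

Which partner gives up electrons on the way to the saddle point? Partner B has given up 0.03 e of charge at the transition state, and partner A has taken up 0.03 e of charge at the transition state.

That leaves the cost of getting there. Barriers are counted from the complex of the two partners; unless something else is named they are given in electronic energy, in the gas phase, at ωB97M-V/def2-TZVP//B3LYP-D3(BJ)/def2-SVP. The calculation finds an 8.2 kcal/mol barrier in electronic energy above the complex of the two partners at ωB97M-V/def2-TZVP//B3LYP-D3(BJ)/def2-SVP in the gas phase for this step. The blind forecast of 11.0 kcal/mol for the barrier in electronic energy above the complex of the two partners at ωB97M-V/def2-TZVP//B3LYP-D3(BJ)/def2-SVP in the gas phase came out 2.8 kcal/mol too high. And where does the step end? The path closes with a reaction energy of -31.4 kcal/mol in electronic energy between the minima at the two ends of the path at ωB97M-V/def2-TZVP//B3LYP-D3(BJ)/def2-SVP in the gas phase.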